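The forecaster thought first of a saturated carbon shifting from one end of a three-carbon unit to the other. What do the drawn structures show on their own? The reactant is `C[C:1](C)(O)[C@H:4](O)[CH:2]=[C:5]=O`, and the product is `C[C:1](C)(O)[C:5](=O)/[CH:2]=[CH:4]/O`. In the reactant C1 bears two methyl groups and a hydroxyl group, and it is bonded to C4. C4 bears a hydroxyl group of its own and is bonded to C2. C2 is doubly bonded to C5, and C5 is doubly bonded to an oxygen atom. In the product C1 is bonded to C5. Between the two pictures C1-C4 breaks and C1-C5 forms. C5-C2 drops to a single bond, and C4-C2 rises to a double bond. The four reacting atoms C1, C4, C2 and C5 make up a ring at the saddle point.

How would the migrating carbon be bound at the saddle point? The forecaster reasoned that C1 could keep partial bonds to both of its partners at once. It reasoned that the hydroxyl oxygen and the methyl groups on C1 would ease whatever positive or radical-like character develops there. The forecaster pictured C5 as the electrophilic terminus, and it thought that the hydroxyl group on C4 would help the departing end. The forecaster judged such a bridged shift to be geometrically demanding, so it expected a barrier above that of simple additions and below that of homolysis. For the geometry it expected both partial bonds to be long. The forecaster thought the product side strongly favoured, so it expected the breaking bond to be the shorter of the two. It guessed a central transition state.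

What has to be known next is the geometry. The calculation gives 2.51 Å for C1-C4 and 2.31 Å for C1-C5 at the transition state. The guess that the breaking bond would be the shorter of the two does not hold. How much bonding is left at such distances? A convention is needed for that question: the charges are IAO charges and the bond orders are of Wiberg's kind, in the IAO basis, at B3LYP-D3(BJ)/def2-SVP on the data set's geometries. By that count the saddle point has C1-C4 with a bond order of 0.25 at the transition state and C1-C5 with a bond order of 0.34. The two bonds of the carbon backbone can be asked about in the same way, and the calculation gives C5-C2 with a bond order of 1.50 and C4-C2 with a bond order of 1.19. On how far each of the two main bonds has changed: C1-C4 has made 73% of its change in bond order, and C1-C5 has made 37% of its change in bond order. As for the pair as a whole, on average the two forming and breaking bonds stand at 55% of their change in bond order. Where does the charge sit? The calculation gives C1 with a charge of 0.14 e, C5 with a charge of 0.34 e and C4 with a charge of 0.16 e.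

How high is the saddle point? An energy needs its convention before it means anything: barriers are counted from the reactant as the data set optimised it on its own; unless something else is named they are given in electronic energy, in the gas phase, at B3LYP-D3/TZVP. Bond orders and charges are ours, at B3LYP-D3(BJ)/def2-SVP on the geometries of the RGD1 data set; the energies are that set's own, at B3LYP-D3/TZVP; the set assigned the saddle point to this reaction with a trained classifier, and it reports no path followed from it at a DFT level. The data set lists this step in the opposite direction: the side told here as the reactant is the one that it lists as the product, and the barrier told here is counted from the data set's own energies of the saddle point and of that side. With that said, the calculation gives a barrier of 62.9 kcal/mol in electronic energy at B3LYP-D3/TZVP in the gas phase (above the reactant as the data set optimised it on its own). The balance between the two sides is the next thing to know, and the calculation gives a reaction energy in electronic energy at B3LYP-D3/TZVP in the gas phase (between the molecules of the two sides, each as the data set optimised it on its own) that comes to -12.1 kcal/mol. For the way back it gives a reverse barrier in electronic energy at B3LYP-D3/TZVP in the gas phase (above the product as the data set optimised it on its own) that comes to 75.0 kcal/mol.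

Now the verdicts, item by item. On the barrier: the blind forecast of 34.0 kcal/mol for the barrier in electronic energy at B3LYP-D3/TZVP in the gas phase (above the reactant as the data set optimised it on its own) was 28.9 kcal/mol too low. On the breaking bond: the blind forecast of 2.10 Å for C1-C4 at the transition state was 0.41 Å too short. On the forming bond: the forecast of 2.20 Å for C1-C5 was 0.11 Å too short, which counts as a hit. On the position of the saddle point: the blind forecast that the transition state would be central holds: the saddle point is central.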